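Groups on the reacting atoms, straight from the drawing: `CC(C)C[C:3]1=[C:2](C(F)(F)F)[N:6](C)[C:7](=[O:4])[C:5]1=O>>CC(C)C[C:3](/[C:2](C(F)(F)F)=[N:6]/C)=[C:5]=O.[C-:7]#[O+:4]`. Left of the arrow stands one molecule, a five-membered ring of four carbons and one nitrogen. Going round from the nitrogen: N6 carries a methyl group and is bonded to C2 and C7. C2 carries a trifluoromethyl group and has a double bond to C3. C3 carries an isobutyl group, attached through its methylene end, and a single bond to C5. C5 is a ketone carbonyl carbon, and its oxygen has no label because it stays on C5 on both sides of the arrow. C7 is the second carbonyl carbon, double-bonded to O4, and it sits between N6 and C5. So the ring has two carbonyl groups side by side, and the one at C7 is an amide carbonyl, with N6 as its nitrogen.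

The step drawn here, read from left to right, is a loss of carbon monoxide from a pyrrole-2,3-dione to an imidoylketene.

Now the account of the bonds. Two bonds break, N6-C7 and C7-C5, and these are the two ring bonds at C7. Breaking both frees C7 with O4 as carbon monoxide, `[C-:7]#[O+:4]`, drawn with a triple bond, a formal minus on C7 and a formal plus on O4. The ring is gone, and the other product is the open chain `C/[N:6]=[C:2](/[C:3](=[C:5]=O)CC(C)C)C(F)(F)F`. No pair of atoms that stand apart in the reactant ends up bonded, so everything else is a reshuffling of bonds already present. Four of the five ring atoms stay connected, in the order N6, C2, C3, C5.

Along that chain the drawn bonds change one by one. N6-C2 rises to a double bond, which makes N6 an imine nitrogen that still bears its methyl group. C3-C2 drops to a single bond. C5-C3 rises to a double bond, and C5 keeps its double bond to oxygen, so C3, C5 and that oxygen form the ketene unit. The substituents stay where they were: the isobutyl group on C3, now a ketene carbon, and the trifluoromethyl group on C2, now the imine carbon, directly bonded to C3.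

A bond's progress is the share made of its change in Wiberg bond order from end to end of the path; the energies, electronic, in the gas phase, at B3LYP-D3(BJ)/def2-SVP, count from the minimum at the reactant end of the path. 51.2 kcal/mol is the barrier, +41.7 kcal/mol the reaction energy. The saddle point has N6-C7 at 2.13 Å (bond order 0.29) and C7-C5 at 2.28 Å (bond order 0.23). The 227 steps of its class, computed alike, have a median of 74% for how far the two breaking bonds have come at the saddle point, and eight of ten lie between 71% and 77%; here it is 75% on the mean: this step lies inside that span. Of these steps the half with a reaction energy of +38.0 kcal/mol or under has its saddle points at a median of 73%, the other half at 76%: in this class the bonds have come less far at the saddle points of the less uphill steps; this step is of the more uphill half. Three classes computed alike, in the order of their median reaction energies, each with that median and with the median of how far the bonds have come at its saddle points: 30 steps of the kind a gas-phase four-centre addition of a single alcohol molecule across the two carbons of a ketene: -38.7 kcal/mol, 46%; 195 steps of the kind a rearrangement of an isocyanide to a nitrile: -19.3 kcal/mol, 61%; this step's own class, 227 steps: +38.0 kcal/mol, 74%. Within 3 points of the median of this step's class: there lie eight of ten or more of its steps, and so much a next step of the class has to allow for; less far the less uphill that next step is. With the geometries unchanged, a better level, ωB97M-V/def2-TZVP, gives this step a reaction energy of +32.8 kcal/mol. At ωB97M-V/def2-TZVP the median reaction energy for this step's class would be about +29 kcal/mol in place of +38.0 kcal/mol.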